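`CC(C)/[CH:1]=[S+:2]/[O-:3].C[C:7]#[C:8]Br`

What does it do to a ring closure when the isopropyl group on C1 gives way to an acetyl group? The isopropyl member runs as `CC(C)/[CH:1]=[S+:2]/[O-:3].C[C:7]#[C:8]Br>>CC(C)[C@@H:1]1[S:2][O:3][C:7](C)=[C:8]1Br`, the acetyl member as `CC(=O)/[CH:1]=[S+:2]/[O-:3].C[C:7]#[C:8]Br>>CC(=O)[C@@H:1]1[S:2][O:3][C:7](C)=[C:8]1Br`. The two differ at one position only, the group on C1. In each of them C1 is joined to S2 by a double bond, and S2 carries O3. The partner `C[C:7]#[C:8]Br` brings C7, which bears a methyl group, and C8, which bears the bromine. Two bonds form, C1-C8 and O3-C7, so a ring of five atoms closes through C1, S2, O3, C7 and C8. C1-S2 drops to a single bond, and the triple bond between C7 and C8 becomes a double bond. The varied group thus stands directly on an atom where a new bond forms, while being itself outside the new ring.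

Two questions are open. How high is the barrier in each member? And what happens at the transition state, at the bond on C1, at the bond whose oxygen lies beyond S2, or at neither?

Energies are given in electronic energy at ωB97M-V/def2-TZVP//B3LYP-D3(BJ)/def2-SVP in the gas phase and a barrier is counted from the separated molecules, unless something else is named. Set side by side, from the isopropyl member to the acetyl member the barrier in electronic energy above the separated molecules at ωB97M-V/def2-TZVP//B3LYP-D3(BJ)/def2-SVP in the gas phase goes up by 1.1 kcal/mol, from 20.1 kcal/mol to 21.2 kcal/mol.

For the transition states, by bond order is meant the Wiberg bond order in the IAO basis, at B3LYP-D3(BJ)/def2-SVP. The group stands on C1. The bond to ask about next is C1-C8, the new bond at that atom, and then comes O3-C7, the new bond at the other end of the reacting chain. How much of its change has each of them made in the two members, and how evenly do they share the work? The two members are about the same in the mean share of their change in bond order that the two forming bonds have made, the share of its change in bond order that C1-C8 has made, the share of its change in bond order that O3-C7 has made and the synchronicity, all at the transition state. As to the position along the path, the transition state is early in both members.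

The step ends at `CC1=C(Br)[C@H](C(C)C)SO1` and `CC(=O)[C@@H]1SOC(C)=C1Br`. Between these products and the starting molecules, the reaction energy in electronic energy between the separate, relaxed molecules of the two sides at ωB97M-V/def2-TZVP//B3LYP-D3(BJ)/def2-SVP in the gas phase for the isopropyl member, -59.8 kcal/mol, and that for the acetyl member, -59.5 kcal/mol, are about the same. Finally, the two barriers are set beside each other once again: the barrier in electronic energy above the separated molecules at B3LYP-D3(BJ)/def2-SVP in the gas phase for the acetyl member, 11.4 kcal/mol, is higher than that for the isopropyl member, 9.5 kcal/mol.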